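Exam question: follow the step `C1C[N+:1]([O-:5])=[CH:3]C1.C[C:6]#[C:7]c1ccco1>>C[C:6]1=[C:7](c2ccco2)[O:5][N:1]2CCC[C@H:3]21` from its reactant end to its product end, and state where its transition state lies and how high it stands.

At the reactant end stand two separate molecules. The nitrone `[O-:5][N+:1]1=[CH:3]CCC1` is a ring of five atoms: N1, C3 and three methylene carbons. N1 carries O5 and a formal positive charge, O5 carries a formal negative charge, and N1 is double-bonded to C3, which bears one hydrogen. The alkyne `C[C:6]#[C:7]c1ccco1` holds the triple bond C6-C7, with a methyl group on C6 and a furan ring on C7.

As drawn, from left to right, this step is a 1,3-dipolar cycloaddition of a nitrone to an alkyne.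

Reading across the arrow, two bonds form. C3-C6 joins the ring carbon next to N1 to the carbon with the methyl group, and O5-C7 joins the oxygen to the carbon with the furan ring. C3-N1 drops to a single bond, and C6-C7 ends as a double bond. C3, C6, C7, O5 and N1 make up the new ring of five atoms in `C[C:6]1=[C:7](c2ccco2)[O:5][N:1]2CCC[C@@H:3]12`, and this ring shares C3-N1 with the old one. The methyl group and the furan ring keep their places on C6 and C7. The drawing leaves open the height of the barrier and the place of the transition state on the path.

Energies and bond orders now enter the account. Unless something else is named, barriers are counted from the complex of the two partners and given in electronic energy, in the gas phase, at B3LYP-D3(BJ)/def2-SVP. The bond orders are of Wiberg's kind, in the IAO basis and the charges are IAO charges.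

The atoms to watch are the pairs C3 with C6 and O5 with C7. 1% into the stretch of the path in which the bonds change, the electronic energy at B3LYP-D3(BJ)/def2-SVP in the gas phase stands at 12.6 kcal/mol above the complex of the two partners; C3-C6 is 2.67 Å long (bond order 0.06), O5-C7 is 2.58 Å long (0.05).

Where does the transition state lie? The transition state lies at 40% of the stretch of the path in which the bonds change.

How high does it stand? The calculation finds a 20.8 kcal/mol barrier above the complex of the two partners, in electronic energy at B3LYP-D3(BJ)/def2-SVP in the gas phase. Beside it stands a 23.3 kcal/mol barrier above the complex of the two partners, in electronic energy at ωB97M-V/def2-TZVP//B3LYP-D3(BJ)/def2-SVP in the gas phase.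

How far have the two forming bonds come at the transition state? The two forming bonds have made 31% of their change in bond order at the transition state, on average: by that measure (under 40% early, over 60% late) it is early; where it lies on the way, in per cent of the stretch, is another measure. Along the path the bonds change in one stage.

Next on the path, the bonds to read are again C3-C6 and O5-C7. 97% into the stretch of the path in which the bonds change, the electronic energy at B3LYP-D3(BJ)/def2-SVP in the gas phase stands at 21.1 kcal/mol below the complex of the two partners; C3-C6 is 1.55 Å long (bond order 0.96), O5-C7 is 1.45 Å long (0.96). The path goes on beyond the point at 97% of that stretch: the energy there is still 13.7 kcal/mol above the minimum at the product end of the path. The step has a reaction energy that comes to -34.8 kcal/mol between the minima at the two ends of the path, in electronic energy at B3LYP-D3(BJ)/def2-SVP in the gas phase.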